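`COC(OC)[C:2](=[C:1]=[O:5])[C:3](C)=[O:10].C[C:7]#[CH:9]>>COC(OC)[c:2]1[c:1](=[O:5])[cH:9][c:7](C)[o:10][c:3]1C`

`CC(C)C[C:2]([C:3](C)=[O:10])=[C:1]=[O:5].C[C:7]#[CH:9]>>CC(C)C[c:2]1[c:3](C)[o:10][c:7](C)[cH:9][c:1]1=[O:5]`

The two reactions drawn here belong to one class: read from left to right, each is a [4+2] cycloaddition of an alpha-oxoketene with an alkyne to a 4H-pyran-4-one.

The single change: C2 carries a dimethoxymethyl group in the dimethoxymethyl member and an isobutyl group in the isobutyl member. Everything else in the two drawings is identical. Dimethoxymethyl here means one carbon on C2 bearing a hydrogen and two methoxy groups; isobutyl is a methylene on C2 leading to a carbon with two methyl groups. In both members the ketene partner is an alpha-oxoketene: C2 holds the ketene unit, C1 double-bonded to O5, and an acetyl group, C3 double-bonded to O10 with a methyl on C3. The other partner is propyne, with a methyl on C7 and a hydrogen on C9. Two bonds form in each reaction: O10-C7 and C1-C9. No bond breaks. C7-C9 goes from triple to double, C2-C1 drops to a single bond, C3-C2 rises to a double bond and O10-C3 drops to a single bond. The changed group stays off both new bonds: it sits on C2, next to C1, an end of the new C1-C9 bond, and next to C3. Each product is a six-membered ring holding one oxygen. Its atoms run O10, C3, C2, C1, C9, C7. O5 remains a carbonyl oxygen on C1, C3 and C7 each carry a methyl, and C2 keeps the changed group.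

For either member a barrier is the height above the separated molecules; the kind of energy and the medium stay the same throughout: electronic energy, in the gas phase; which barrier is the lower is said only for gaps over 1.0 kcal/mol; each structure is the one optimised at B3LYP-D3(BJ)/def2-SVP, whatever the level of its energy.

At B3LYP-D3(BJ)/def2-SVP the barrier is 13.7 kcal/mol for the dimethoxymethyl member and 15.9 kcal/mol for the isobutyl member, a gap of 2.2 kcal/mol with the dimethoxymethyl member as the lower.

The dimethoxymethyl member's barrier stands at 20.8 kcal/mol and the isobutyl member's at 22.1 kcal/mol at ωB97M-V/def2-TZVP: the two lie 1.3 kcal/mol apart, and the dimethoxymethyl member has the lower barrier.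

From B3LYP-D3(BJ)/def2-SVP to ωB97M-V/def2-TZVP the dimethoxymethyl member's barrier moves by +7.1 kcal/mol and the isobutyl member's by +6.2 kcal/mol; the isobutyl member's barrier less the dimethoxymethyl member's makes a gap of +2.2 kcal/mol before the change and of +1.3 kcal/mol after, a move of 0.9 kcal/mol.

Across 299 counted pairs of 216 reactions in this class, a single barrier moves by a median of 7.6 kcal/mol, the gap of a pair by a median of 0.5 kcal/mol, signs left aside; eight of ten gaps stay within 0.9 kcal/mol; among the 196 pairs with a called gap at B3LYP-D3(BJ)/def2-SVP the order is the same at ωB97M-V/def2-TZVP for 168, the other way round for none and too close to call for 28; this pair is one of those counted.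

Should a further pair of this class come up, what the gap is at B3LYP-D3(BJ)/def2-SVP serves as the estimate at ωB97M-V/def2-TZVP, and eight of ten stay within 0.9 kcal/mol of that; a single barrier is another matter: its median move, 7.6 kcal/mol, is at least twice the gap's, 0.5 kcal/mol; the 0.9 kcal/mol comes from the spread of the gaps' moves and says nothing of the error of either level.

This pair's gap moves by 0.9 kcal/mol, within the allowance of 0.9 kcal/mol; and the order stands: the lower barrier is the dimethoxymethyl member's at B3LYP-D3(BJ)/def2-SVP and at ωB97M-V/def2-TZVP.

How often such an estimate holds was counted on some computed cases of the class; for further cases it may hold less often.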